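I start where the forecaster started. It had the structures, the bonds that change, the level and the medium. It had no energy, no length and no charge from the calculation.

The step as drawn is `C/[C:5]([N:2]=[N+:8]=[N-:6])=[N:3]\c1cccc(F)c1>>C[c:5]1[n:2][n:8][n:6][n:3]1-c1cccc(F)c1`. As drawn, from left to right, this step is an azide-tetrazole ring closure.

I read the left side. The methyl group is on C5. N3 is double-bonded to C5 and carries the meta-fluorophenyl ring. N2 is bonded to C5 and opens the azide chain, which runs through N8 to N6. N8 has the formal positive charge and N6 the formal negative one.

Now the right side. The product has a five-membered ring of four nitrogens and one carbon. N3 meets N6, so N3-N6 is the new bond. I see no bond that breaks.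

Next I follow the forecaster's reasoning. The forecaster reasoned that the lone pair on N3 would attack N6. It reasoned that the drawn geometry put the azide on the side of that lone pair, so that the two ends could approach with no prior isomerization. It thought the fluorinated ring would weaken N3 slightly and raise the barrier a little. It thought the methyl group would help modestly. It expected a barrier that it could state as one figure.

The forecaster pictured the open chain and the finished ring bond as two limits. It expected N3-N6 at the transition state to lie roughly midway between them. The forecaster argued that a strongly stabilised product should keep the transition state from being late. It judged the forming bond to be partly developed and the ring not yet planar. The forecaster concluded that the transition state would be central.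

Now I turn to the calculation. The level is ωB97X-D/def2-TZVP//B3LYP-D3(BJ)/def2-SVP in the gas phase and the energies are given in enthalpy, unless something else is named; a barrier is counted from the minimum at the reactant end of the path.

How high is the climb? On the geometries optimised at B3LYP-D3(BJ)/def2-SVP, the saddle point's and those of the minima on both sides, the barrier in enthalpy above the minimum at the reactant end of the path in the gas phase comes to 13.4 kcal/mol at B3LYP-D3(BJ)/def2-SVP, 11.4 kcal/mol at B3LYP-D3(BJ)/6-31G(d), 16.0 kcal/mol at M06-2X/6-311+G(d,p), 14.8 kcal/mol at M06-2X/6-31G(d) and 15.6 kcal/mol at ωB97X-D/def2-TZVP. The blind forecast of 17.0 kcal/mol for the barrier in enthalpy above the minimum at the reactant end of the path at ωB97X-D/def2-TZVP//B3LYP-D3(BJ)/def2-SVP in the gas phase was 1.4 kcal/mol too high, which counts as a hit.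

I commit to the energy of the whole step next. The closure ends with a reaction energy in enthalpy between the minima at the two ends of the path at ωB97X-D/def2-TZVP//B3LYP-D3(BJ)/def2-SVP in the gas phase that comes to -14.5 kcal/mol.

Now the new bond. The optimised transition state has N3-N6 measuring 2.15 Å at the transition state. The forecast of 2.05 Å for N3-N6 was 0.10 Å too short, which counts as a hit. The closed ring carries N3-N6 measuring 1.36 Å at the product end of the path.

How far have the bonds come? The bond orders are of Wiberg's kind, in the IAO basis and the charges are IAO charges, at B3LYP-D3(BJ)/def2-SVP.

I check the two ends of the new bond. I start with a charge of -0.32 e on N3 at the reactant end of the path and arrive at a charge of -0.24 e on N3 at the transition state. Next I set a charge of -0.11 e on N6 at the reactant end of the path beside a charge of -0.06 e on N6 at the transition state.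

Then the bond orders. The calculation yields N3-N6 with a bond order of 0.33. The remaining bonds show C5-N2 with a bond order of 1.16, N3-C5 with a bond order of 1.67 and N8-N6 with a bond order of 2.21.

Along the path the bonds change in one stage. N3-N6 stands at 25% of its change in bond order at the transition state. The blind forecast that the transition state would be central does not hold: the transition state is early.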